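I begin with the drawing: `COC[C@:4]([CH2:6]OC)([O-:7])[CH:9]=[O:3]>>COC[C:4](=[O:7])[C@@H:9]([CH2:6]OC)[O-:3]`. C4 carries the oxide oxygen O7 and two methoxymethyl arms, and C6 is the methylene carbon of one of those arms. Right next to C4 sits C9, an aldehyde carbon with a double bond to O3 and one hydrogen. The formal negative charge stands on O7 at the left and on O3 at the right.

The step drawn here, read from left to right, is an alpha-ketol rearrangement of an alkoxide, a carbon group passing from the carbinol carbon to the carbonyl carbon.

Now I do the bookkeeping. C6-C9 forms. C4-C6 breaks. O7-C4 rises to a double bond. C9-O3 drops to a single bond. That gives me my questions. How far is C6 from each neighbour at the transition state? How far has each bond come? What happens to the charge on the two carbons that C6 links? How high is the climb, and where does the step end?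

I take the distances now. The breaking bond starts with C4-C6 measuring 1.54 Å at the reactant end of the path, and the new bond finishes with C6-C9 measuring 1.56 Å at the product end of the path. Between these ends, the optimised structure has lengths of 2.19 Å for C6-C9 and 2.11 Å for C4-C6 at the transition state.

Next I need bond orders. Charges are IAO charges and bond orders are Wiberg bond orders in the IAO basis, at B3LYP-D3(BJ)/ma-def2-SVP (with p functions on hydrogen). At the saddle point I find a bond order of 0.32 for C6-C9 at the transition state and a bond order of 0.34 for C4-C6. C6-C9 has made 34% of its change in bond order, and C4-C6 has made 65% of its change in bond order. The two carbon-oxygen bonds stand at a bond order of 1.41 for O7-C4 and a bond order of 1.48 for C9-O3. I note the position on the path: the saddle point is central. I note its course as well: the path runs in one stage.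

On to the charges. On C6 I find -0.06 e on C6 at the reactant end of the path and -0.14 e on C6 at the transition state. On C9 the pair is 0.24 e on C9 at the reactant end of the path and 0.15 e on C9 at the transition state.

I am ready for the energies. What follows is electronic energy at ωB97M-V/def2-TZVP on geometries from B3LYP-D3(BJ)/ma-def2-SVP (with p functions on hydrogen) in a conductor-like polarizable continuum model of water wherever nothing else is named, with each barrier counted from the minimum at the reactant end of the path; the geometries were optimised in that medium too. For the climb, the calculation gives a barrier in electronic energy above the minimum at the reactant end of the path at ωB97M-V/def2-TZVP//B3LYP-D3(BJ)/ma-def2-SVP (with p functions on hydrogen) in a conductor-like polarizable continuum model of water that comes to 22.9 kcal/mol. The step closes with a -0.8 kcal/mol reaction energy in electronic energy between the minima at the two ends of the path at ωB97M-V/def2-TZVP//B3LYP-D3(BJ)/ma-def2-SVP (with p functions on hydrogen) in a conductor-like polarizable continuum model of water.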